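`O=[S@@:7]1[CH2:5][CH:9]=[CH:2][C@H:4](Cc2ccccc2)[O:1]1`

Let us begin with the ring on the board, where C4 carries a benzyl group and one hydrogen and is bonded to the ring oxygen O1. O1 is bonded to the sulfur S7, and S7 carries a second oxygen outside the ring. On the other side of S7 stands C5, a methylene group with no substituent, and C5 is bonded to C9. C9 and C2 share the double bond of the ring, and C2 is bonded back to C4. Going round, we count six ring atoms: S7, C5, C9, C2, C4 and O1.

The step as drawn is `O=[S@@:7]1[CH2:5][CH:9]=[CH:2][C@H:4](Cc2ccccc2)[O:1]1>>O=[S:7]=[O:1].c1ccc(C/[CH:4]=[CH:2]/[CH:9]=[CH2:5])cc1`. As drawn, from left to right, this step is a retro-hetero-Diels-Alder loss of sulfur dioxide from a sultine to a diene.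

Reading the two sides against each other, we see two bonds break, C5-S7 and C4-O1. S7 and O1 leave with the second oxygen as sulfur dioxide, and the four carbons C4, C2, C9 and C5 remain as a chain with the benzyl group on C4. In the drawing, C5-C9 and C2-C4 each rise to a double bond, C9-C2 drops to a single bond, and O1-S7 rises to a double bond. We now walk the path from the sultine end, and the bonds to watch are C5-S7 and C4-O1.

Two conventions come in here. Throughout, energies are given in electronic energy at B3LYP-D3(BJ)/def2-SVP in the gas phase, unless something else is named, and a barrier is counted from the minimum at the reactant end of the path. Bond orders are Wiberg bond orders in the IAO basis and charges are IAO charges.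

We look at C5-S7 and C4-O1: 1% into the stretch of the path in which the bonds change, the electronic energy at B3LYP-D3(BJ)/def2-SVP in the gas phase stands at 1.8 kcal/mol above the minimum at the reactant end of the path; C5-S7 is 1.94 Å long (bond order 0.76), C4-O1 is 1.48 Å long (0.87).

Where does the transition state lie? The transition state comes at 41% of the stretch of the path in which the bonds change. How high does it stand? In the calculation the climb comes out as a 14.7 kcal/mol barrier in electronic energy above the minimum at the reactant end of the path at B3LYP-D3(BJ)/def2-SVP in the gas phase. Beside it stands an 18.9 kcal/mol barrier in electronic energy above the minimum at the reactant end of the path at ωB97M-V/def2-TZVP//B3LYP-D3(BJ)/def2-SVP in the gas phase.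

How much of their change in bond order have C5-S7 and C4-O1 made at that saddle point? The two breaking bonds have made 54% of their change in bond order at the transition state, on average: by that measure (under 40% early, over 60% late) it is central; where it lies on the way, in per cent of the stretch, is another measure. The path has a single stage.

We turn to C5-S7 and C4-O1 once more: 75% into the stretch of the path in which the bonds change, the electronic energy at B3LYP-D3(BJ)/def2-SVP in the gas phase stands at 9.7 kcal/mol above the minimum at the reactant end of the path; C5-S7 is 2.53 Å long (bond order 0.18), C4-O1 is 2.36 Å long (0.11). At 75% of that stretch the path is not yet at its end: the energy there lies 4.2 kcal/mol above the minimum at the product end of the path. The calculation gives a reaction energy in electronic energy between the minima at the two ends of the path at B3LYP-D3(BJ)/def2-SVP in the gas phase that comes to 5.5 kcal/mol.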